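How high is the barrier of the step `[cH:8]1[c:3](ccc2c1cn(n2)-c1ccc(O)c(Cl)c1)[O:5][C:7](C)([CH:2]=[CH2:9])C>>[CH2:9]([CH:2]=[C:7](C)C)[C@@H:8]1c2cn(-c3cc(Cl)c(O)cc3)nc2C=C[C:3]1=[O:5]`, and how long are C7-O5 and C9-C8 at its transition state?

The forecaster reasoned that the step would be one concerted shift. The drawing shows the Claisen rearrangement of an allyl aryl ether. In the reactant, O5 joins ring carbon C3 to C7, and C7 bears two methyl groups and the vinyl group made of C2 and C9. C8 is the ring carbon next to C3 and carries a hydrogen. In the product, O5 is a carbonyl oxygen on C3, C9 is bonded to C8, C9-C2 has dropped to a single bond, and C2 and C7 share a double bond.

The forecaster reasoned that the benzene ring would pay a price for being dearomatized. Two features should lower that price. The forecaster argued that the fused ring was an indazole substituted on nitrogen, with a quinoid carbocyclic ring. It reasoned that C3-C8 would carry considerable double-bond character, so attack at C8 should cost less than in a phenyl ether. The pyrazole ring should survive in the product as well. The two methyl groups on C7 should weaken the carbon-oxygen bond. They should also stabilize the positive, allyl-like character developing at C7. The trisubstituted alkene in the product should help too. The forecaster concluded that these effects would bring the barrier down on balance. It expected a dissociative transition state, because the tertiary carbon should let C7-O5 stretch a good deal. The forecaster expected C9-C8 to be slightly longer than C7-O5 there. It reasoned that bond formation at a ring carbon would be less advanced than cleavage.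

Now the calculation. Coordinates and energies stem from a neural network potential named OrbMol v2. Gas-phase electronic energy is meant, counted from the starting minimum.

The step as a whole has a -6.4 kcal/mol reaction energy between the path's two minima. The calculation assigns it a 27.7 kcal/mol barrier. The blind forecast of 27.0 kcal/mol for the barrier proved 0.7 kcal/mol too low. The path began from a single initial conformer.

Turning to the bonds, the bond orders are Wiberg values, from GFN2-xTB. In the ring there stand a C3-C8 bond order of 1.27 at the transition state and an O5-C3 bond order of 1.42. In the allyl unit there stand a C2-C7 bond order of 1.36 and a C9-C2 bond order of 1.52.

The breaking bond carries a C7-O5 bond order of 0.32. Its geometry gives a C7-O5 distance of 1.45 Å at the reactant end of the path and C7-O5 at 2.04 Å at the saddle. The forecast of 2.35 Å for C7-O5 was 0.31 Å too long.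

The forming bond carries a C9-C8 bond order of 0.32. The optimised structures have C9-C8 at 1.56 Å at the end of the path and C9-C8 at 2.21 Å in the transition structure. The guess of 2.40 Å for C9-C8 lay 0.19 Å too long. The potential was fitted to ωB97M-V with def2-TZVPD. The energy of the saddle point was lowered by three tenths of a kcal/mol, a correction fitted to DFT on like steps.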